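Two bonds have to form in `CC[N+:2](=[CH2:7])[O-:4].C[C:3](C(F)(F)F)=[CH2:9]>>CC[N:2]1[CH2:7][CH2:9][C@:3](C)(C(F)(F)F)[O:4]1`: C7-C9 and O4-C3. C7-N2 drops to a single bond, and C9-C3 drops to a single bond. N2, C7, C9, C3 and O4 make up the ring of the product, a ring of five atoms. In that ring C3 carries the methyl group, the trifluoromethyl group, C9 and O4.

As drawn, from left to right, this step is a 1,3-dipolar cycloaddition of a nitrone to an alkene.

The transition state that the calculation locates is endo, and its reacting atoms form a ring of five atoms. Endo and exo go by the alkene's methyl group here, and not by its trifluoromethyl group. How high is the barrier of this saddle point? How far does that number move when the kind of energy changes, and how far when the level changes? And where does the step lead?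

The bare electronic energy comes before anything else. What follows is electronic energy at ωB97M-V/def2-TZVP on geometries from B3LYP-D3(BJ)/def2-SVP in the gas phase, with each barrier counted from the separated molecules, wherever nothing else is named. On this footing the step faces an 11.6 kcal/mol barrier in electronic energy above the separated molecules at ωB97M-V/def2-TZVP//B3LYP-D3(BJ)/def2-SVP in the gas phase.

What becomes of that figure once vibrations enter the count? With the zero-point term included, the step shows a 12.9 kcal/mol barrier in electronic energy with zero-point energy above the separated molecules at ωB97M-V/def2-TZVP//B3LYP-D3(BJ)/def2-SVP in the gas phase. Enthalpy brings a 12.3 kcal/mol barrier in enthalpy above the separated molecules at ωB97M-V/def2-TZVP//B3LYP-D3(BJ)/def2-SVP in the gas phase. And in free energy? There the calculation arrives at a 26.0 kcal/mol barrier in free energy (harmonic, 1 atm) above the separated molecules at ωB97M-V/def2-TZVP//B3LYP-D3(BJ)/def2-SVP in the gas phase.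

The treatment of low modes after Grimme places the entropy of each vibration between that of a harmonic oscillator and that of a free rotor, nearer the rotor the softer the vibration, and leaves zero-point energy and enthalpy harmonic. That treatment gives a 26.5 kcal/mol barrier in free energy (low modes after Grimme, 1 atm) above the separated molecules at ωB97M-V/def2-TZVP//B3LYP-D3(BJ)/def2-SVP in the gas phase. The standard state remains to be changed. The other standard state gives a 24.1 kcal/mol barrier in free energy (harmonic, 1 M) above the separated molecules at ωB97M-V/def2-TZVP//B3LYP-D3(BJ)/def2-SVP in the gas phase and, with the same low modes, a 24.6 kcal/mol barrier in free energy (low modes after Grimme, 1 M) above the separated molecules at ωB97M-V/def2-TZVP//B3LYP-D3(BJ)/def2-SVP in the gas phase.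

What do other levels make of the same geometries? One set of structures, the saddle point and the minima on both sides as optimised at B3LYP-D3(BJ)/def2-SVP, gives a barrier in electronic energy above the separated molecules in the gas phase of 6.0 kcal/mol at B3LYP-D3(BJ)/def2-SVP, 11.9 kcal/mol at B3LYP-D3(BJ)/def2-TZVP, 9.9 kcal/mol at M06-2X/6-311+G(d,p), 11.6 kcal/mol at ωB97X-D/6-311+G(d,p) and 11.6 kcal/mol at ωB97M-V/def2-TZVP. Each comparison can also be put as a shift. In the first comparison, with B3LYP-D3(BJ)/def2-SVP as the reference, B3LYP-D3(BJ)/def2-TZVP//B3LYP-D3(BJ)/def2-SVP gives a barrier, counted from the separated molecules, that is 5.9 kcal/mol higher, in electronic energy in the gas phase. In the second, with B3LYP-D3(BJ)/def2-SVP as the reference, M06-2X/6-311+G(d,p)//B3LYP-D3(BJ)/def2-SVP gives a barrier, counted from the separated molecules, that is 3.9 kcal/mol higher, in electronic energy in the gas phase. In the third, with B3LYP-D3(BJ)/def2-SVP as the reference, ωB97X-D/6-311+G(d,p)//B3LYP-D3(BJ)/def2-SVP gives a barrier, counted from the separated molecules, that is 5.6 kcal/mol higher, in electronic energy in the gas phase.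

Where does the path end? The step closes with a -27.7 kcal/mol reaction energy in electronic energy between the minima at the two ends of the path at B3LYP-D3(BJ)/def2-SVP in the gas phase. The same two minima show a -33.3 kcal/mol reaction energy in electronic energy between the minima at the two ends of the path at ωB97M-V/def2-TZVP//B3LYP-D3(BJ)/def2-SVP in the gas phase.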